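The trimethylsilyl member: `C[Si](C)(C)[C@H:5]1[CH:3]=[C:2](C(F)(F)F)[O:1]1>>C[Si](C)(C)/[CH:5]=[CH:3]/[C:2](C(F)(F)F)=[O:1]`

The 4-(methoxycarbonyl)phenyl member: `COC(=O)c1ccc([C@H:5]2[CH:3]=[C:2](C(F)(F)F)[O:1]2)cc1>>COC(=O)c1ccc(/[CH:5]=[CH:3]/[C:2](C(F)(F)F)=[O:1])cc1`

One class holds both reactions shown: taken from left to right as drawn, either one is a four-electron ring opening of a 2H-oxete.

Same in the trimethylsilyl member and the 4-(methoxycarbonyl)phenyl member: the left-hand side is a four-membered ring of O1, C2, C3 and C5, with a double bond between C2 and C3 and a trifluoromethyl group on C2. C5 is bonded to O1 and C3 in the ring, and it carries one hydrogen and the group that varies. The right-hand side is an open chain, a trifluoromethyl ketone with C2 as the carbonyl carbon and O1 as its oxygen. C3 and C5 are the two carbons of an alkene, with C2 and the varied group trans across that double bond.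

Bond changes, told once for both: O1-C5 breaks, so the ring is gone. O1-C2 rises to a double bond, C3-C5 rises to a double bond, and C2-C3 drops to a single bond.

The one changed group stands on C5, an atom whose bonds change, on both sides of each reaction. In the trimethylsilyl member, silicon is bonded straight to C5. In the 4-(methoxycarbonyl)phenyl member, a benzene ring is bonded to C5 through one ring carbon, and the ester group sits on the ring carbon opposite. That puts the ester group across the benzene ring from C5, on neither side bonded to an atom whose bonds change.

One definition serves both members: right-hand side less left-hand side, taken between the reactant and the product, each at its lowest located minimum; the same structures, those optimised in the gas phase, are used in both media; which member has the lower, that is the more negative, reaction energy is said only for differences above 1.0 kcal/mol; the reaction energies compared are electronic ones, from the single level B3LYP-D3(BJ)/def2-SVP.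

In the gas phase, -27.7 kcal/mol is computed as the reaction energy of the trimethylsilyl member, -32.9 kcal/mol as that of the 4-(methoxycarbonyl)phenyl member; the 4-(methoxycarbonyl)phenyl member's reaction energy is the lower of the two, by 5.2 kcal/mol.

The trimethylsilyl member's reaction energy in a conductor-like polarizable continuum model of toluene amounts to -28.0 kcal/mol, the 4-(methoxycarbonyl)phenyl member's to -33.5 kcal/mol, so that the 4-(methoxycarbonyl)phenyl member lies 5.5 kcal/mol lower.

Subtracting the trimethylsilyl member's reaction energy from the 4-(methoxycarbonyl)phenyl member's gives the energy of a formal exchange: the 4-(methoxycarbonyl)phenyl member's reaction forwards, the trimethylsilyl member's backwards.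

As the medium changes, the trimethylsilyl member's reaction energy shifts by -0.3 kcal/mol, the 4-(methoxycarbonyl)phenyl member's by -0.6 kcal/mol: the difference goes from -5.2 kcal/mol to -5.5 kcal/mol, a change of 0.3 kcal/mol.

Within the class (368 counted pairs from 264 reactions), this change of medium shifts a reaction energy by 0.5 kcal/mol and the difference within a pair by 0.3 kcal/mol, median sizes; in eight pairs out of ten the difference changes by at most 0.6 kcal/mol; a lower member is named in the gas phase in 303 pairs; in the conductor-like model of toluene that member stays lower in 295, gives way in none, and the call is too close in 8; this pair was itself counted.

Looking ahead to the next pair of this class, take the difference as it stands in the gas phase and use that value in the conductor-like model of toluene: eight pairs out of ten stay within 0.6 kcal/mol; in 295 of the 303 ranked pairs the lower member stays the same; the 0.3 kcal/mol of a difference compares with 0.5 kcal/mol for a reaction energy on its own: larger, though not double; what is measured is the change of medium, not the error of the continuum model.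

The rule, applied to this pair, misses by 0.3 kcal/mol, within the 0.6 kcal/mol allowed; the ranking is the same both times: the 4-(methoxycarbonyl)phenyl member lies lower in the gas phase and in the conductor-like model of toluene.

How often such an estimate holds was counted on some computed cases of the class; for further cases it may hold less often.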